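The forecaster thought of the two ends of a dipole at its first sight of the structures. The reaction as drawn is `C=CC[N+:7](=[CH2:1])[O-:5].C[C:4]1=[C:9](C)C(=O)OC1=O>>C=CC[N:7]1[CH2:1][C@@:4]2(C)C(=O)OC(=O)[C@@:9]2(C)[O:5]1`. The step drawn here, read from left to right, is a 1,3-dipolar cycloaddition of a nitrone to an alkene. Partner A is `C=CC[N+:7](=[CH2:1])[O-:5]`, which bears C1, O5 and N7, and partner B is `C[C:4]1=[C:9](C)C(=O)OC1=O`, which bears C4 and C9. In partner A, N7 carries the positive formal charge, an allyl group, a double bond to C1 and a single bond to O5, which carries the negative formal charge. In partner B, a double bond joins C4 and C9. Each of these two carbons carries a methyl group, and both belong to a five-membered ring with two carbonyl groups and a ring oxygen. In the drawn product, C1-C4 and O5-C9 are new bonds, and C1-N7 and C4-C9 each drop to a single bond. A new five-membered ring of N7, C1, C4, C9 and O5 closes onto the old ring.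

The forecaster reasoned that the two carbonyl groups would lower the empty orbital of the alkene. It thought that the filled orbital of the nitrone would reach toward that alkene. The forecaster mistook C1 for the more nucleophilic end of the dipole, which in a nitrone is the oxygen. The forecaster expected C1-C4 to be further advanced at the transition state than O5-C9. It thought that both bonds would form at once. The forecaster concluded that O5-C9 would be the longer of the two distances at that point. The forecaster reasoned that the methyl groups on C4 and C9 would hinder the approach of C1 and O5. The forecaster argued that both alkene carbons would have to pyramidalize against the resistance of the ring, and that this would push the barrier up. The forecaster assumed that counting from a bound complex would add to the barrier as well. The forecaster pictured a transition state that would be central.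

In the calculation the path runs in one stage, and the saddle point has a single imaginary frequency of 392i cm-1. At the carbon end of the dipole the optimised structure has C1-C4 at 2.11 Å at the transition state, and the forecast of 2.15 Å for C1-C4 turned out 0.04 Å too long, which counts as a hit. The oxygen end shows O5-C9 at 2.02 Å. The forecast of 2.30 Å for O5-C9 turned out 0.28 Å too long. The closed ring of the adduct has C1-C4 at 1.57 Å at the product end of the path and O5-C9 at 1.45 Å. Along the motion that crosses the saddle point, C1-C4 makes up 66% of the stretching of the two forming bonds in the imaginary mode, and O5-C9 makes up 34% of the stretching of the two forming bonds in the imaginary mode.

How far the bonds have come is a question for bond orders, and charges are IAO charges and bond orders are Wiberg bond orders in the IAO basis, at B3LYP-D3(BJ)/def2-SVP. The two new links stand at a bond order of 0.44 for C1-C4 at the transition state and a bond order of 0.40 for O5-C9. The three bonds of the old frameworks come out with a bond order of 1.33 for C1-N7, a bond order of 1.30 for C4-C9 and a bond order of 1.20 for N7-O5. Put as progress, C1-C4 has covered 47% of the way to its product bond order, and O5-C9 has covered 43% of the way to its product bond order. On average the two forming bonds stand at 45% of their change in bond order. On the position of the saddle point along the path, the blind forecast that the transition state would be central holds: the transition state is central. Across the two partners, partner A has given up 0.09 e of charge at the transition state, and partner B has taken up 0.09 e of charge at the transition state. Among the frontier orbitals of the two partners, the gap from the HOMO of partner B to the LUMO of partner A at B3LYP-D3(BJ)/def2-SVP, 7.3 eV, is larger than the gap from the HOMO of partner A to the LUMO of partner B at B3LYP-D3(BJ)/def2-SVP, 3.3 eV.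

The energy terms come next, and unless something else is named, barriers are counted from the complex of the two partners and given in electronic energy, in the gas phase, at ωB97M-V/def2-TZVP//B3LYP-D3(BJ)/def2-SVP. This step's numbers are for its exo transition state. Shaping each partner for the saddle point has its cost, and the electronic distortion energy of partner B at B3LYP-D3(BJ)/def2-SVP in the gas phase, 14.8 kcal/mol, is smaller than that of partner A, 18.1 kcal/mol. Set against these costs stands an electronic interaction energy of -27.9 kcal/mol between the two distorted partners at the transition state at B3LYP-D3(BJ)/def2-SVP in the gas phase. The whole step ends with a reaction energy of -18.4 kcal/mol between the minima at the two ends of the path, in electronic energy at ωB97M-V/def2-TZVP//B3LYP-D3(BJ)/def2-SVP in the gas phase. The calculation also has a 4.9 kcal/mol barrier above the separated molecules, in electronic energy at B3LYP-D3(BJ)/def2-SVP in the gas phase. The climb of this step comes out as an 18.0 kcal/mol barrier above the complex of the two partners, in electronic energy at ωB97M-V/def2-TZVP//B3LYP-D3(BJ)/def2-SVP in the gas phase. The blind forecast of 21.0 kcal/mol for the barrier in electronic energy above the complex of the two partners at ωB97M-V/def2-TZVP//B3LYP-D3(BJ)/def2-SVP in the gas phase turned out 3.0 kcal/mol too high.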